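Bonds to make and break, reading off `C[Si](C)(C)O[CH2:7][C:2][N:4](C)C>>C[Si](C)(C)O/[CH:7]=[CH:2]/[N:4](C)C`: H7-C2 is new on the product side, and H7-C7 is gone. As drawn, from left to right, this step is a 1,2-shift of hydrogen in a singlet carbene. Left side first. The carbene carbon is C2, drawn with two neighbours, N4 and C7, and with no hydrogen on it. N4 is the nitrogen of a dimethylamino group, so it carries two methyl groups besides its bond to C2. C7 is a methylene carbon: it holds H7, a second hydrogen, C2 and an oxygen. That oxygen links on to a silicon atom bearing three methyl groups, which makes the substituent on C7 a trimethylsilyloxy group. Now the right side. H7 passes from C7 to C2, and C7-C2 rises to a double bond, which leaves an open-chain alkene with no carbene centre. C2 is a vinyl carbon holding the former H7 and the dimethylamino group. C7 is a vinyl carbon holding one hydrogen and the trimethylsilyloxy group. As drawn, N4 and the oxygen on C7 stand trans to each other across the double bond. Each alkene carbon carries one heteroatom.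

Electronic energies in the gas phase are used throughout; by reaction energy is meant the difference between the reactant and the product, each at its lowest located minimum; the two levels differ in how the energy is computed, not in the structures: the geometries are those of B3LYP-D3(BJ)/def2-SVP. From M06-2X/def2-TZVP to ωB97M-V/def2-TZVP this step's reaction energy goes from -30.1 kcal/mol to -28.1 kcal/mol; that is a shift of +2.0 kcal/mol. In this class, with 117 steps counted, the shift has its median at +2.5 kcal/mol; +1.8 kcal/mol to +3.1 kcal/mol holds eight of ten; this step is among those counted and lies inside that span. Given a further step of the class, its reaction energy at M06-2X/def2-TZVP plus 2.5 kcal/mol stands for the one at ωB97M-V/def2-TZVP, allowing 0.7 kcal/mol (how far that span reaches from its median); what the margin covers is the shift's spread among the counted steps, not the error of either level. On this step: -30.1 kcal/mol plus 2.5 kcal/mol gives -27.6 kcal/mol; the calculation at ωB97M-V/def2-TZVP has -28.1 kcal/mol, a gap of 0.5 kcal/mol, inside the margin.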